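`O=C[C@]1(c2ccccc2)C[C@H:9]2[CH:2]=[CH:4][C@@H:7]1[C:1](=O)[O:6]2`

Straight off the drawing: C7 carries one hydrogen and is bonded to the ester carbonyl carbon C1, to the alkene carbon C4 and to the ring carbon that bears a formyl group and a phenyl group. C9, the other bridgehead, carries one hydrogen and is bonded to the ester oxygen O6, to the alkene carbon C2 and to a methylene group, whose other neighbour is that same substituted carbon. The reaction as drawn: `O=C[C@]1(c2ccccc2)C[C@H:9]2[CH:2]=[CH:4][C@@H:7]1[C:1](=O)[O:6]2>>O=[C:1]=[O:6].O=C[C@]1(c2ccccc2)C[CH:9]=[CH:2][CH:4]=[CH:7]1`. As drawn, from left to right, this step is a retro-Diels-Alder loss of carbon dioxide from the bicyclic adduct of a 2-pyrone and an alkene.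

The reactant `O=C[C@]1(c2ccccc2)C[C@H:9]2[CH:2]=[CH:4][C@@H:7]1[C:1](=O)[O:6]2` has three two-atom bridges between C7 and C9: C1 with O6, C2 with C4, and the methylene group with the substituted carbon. The products are `O=[C:1]=[O:6]`, which is carbon dioxide, and the six-membered carbocycle `O=C[C@@]1(c2ccccc2)[CH:7]=[CH:4][CH:2]=[CH:9]C1`. Two bonds break, C7-C1 and C9-O6, each joining a bridgehead to the ester bridge. O6-C1 rises to a double bond, and C1 ends up with its two oxygens in the linear molecule. C7-C4 rises to a double bond. C2-C9 rises to a double bond. C4-C2 drops to a single bond. The four carbons C9, C2, C4 and C7 make up the diene of the ring product, with C7 at the end bonded to the carbon bearing the formyl and phenyl groups, and C9 at the end bonded to the methylene group.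

One level serves throughout, B3LYP-D3(BJ)/def2-SVP, and the energies are electronic; no structure was relaxed in a solvent model: each such model acts on the gas-phase geometries as they are; each barrier stands above the reactant at its lowest located minimum. For this step the calculation gives a barrier of 31.4 kcal/mol in the gas phase and of 29.3 kcal/mol in a conductor-like polarizable continuum model of acetonitrile: the change of medium shifts the barrier by -2.1 kcal/mol. Looking at all 400 counted steps of this class, the same change of medium shifts the barrier by -1.8 kcal/mol in the median, and by -2.4 kcal/mol to -0.8 kcal/mol in eight of ten; this step belongs to those counted and lies within that span. When a further step of the class is taken up, the barrier in the conductor-like model of acetonitrile is estimated as the one in the gas phase less 1.8 kcal/mol, the margin being 1.0 kcal/mol, the span's greatest distance from the median; what the margin covers is the shift's spread among the counted steps, not a model's error; the margin of this class is larger than half of its median shift (1.0 kcal/mol against 1.8 kcal/mol): in eight of ten counted steps the barrier shifts the same way, by -2.4 kcal/mol at one end and -0.8 kcal/mol at the other. On the present step 31.4 kcal/mol less 1.8 kcal/mol comes out at 29.6 kcal/mol; computed in the conductor-like model of acetonitrile, the barrier is 29.3 kcal/mol, so that 0.3 kcal/mol lies between the two, inside the margin; the barrier in the gas phase, left as it is, lies 2.1 kcal/mol from the value computed in the conductor-like model of acetonitrile.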